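Question: starting from the structures of the two molecules, how does the reaction `C=C[C:3]#[N+:5][O-:8].C/[CH:9]=[N:1]/c1ccc(Cl)cc1>>C=C[C:3]1=[N:5][O:8][C@H:9](C)[N:1]1c1ccc(Cl)cc1` run from its reactant end to its product end?

Answer: At the reactant end stand two molecules, `C=C[C:3]#[N+:5][O-:8]` and `C/[CH:9]=[N:1]/c1ccc(Cl)cc1`. In the first, C3 carries a vinyl group and is triple-bonded to N5; N5 bears a formal positive charge and is bonded to O8, which bears a formal negative charge. In the second, C9 carries a methyl group and a hydrogen and is double-bonded to N1, and N1 carries a benzene ring with a chlorine atom in the para position. At this end of the drawing, no bond links C3 to N1 or O8 to C9.

As drawn, from left to right, this step is a 1,3-dipolar cycloaddition of a nitrile oxide to an imine.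

The product side of the drawing names the bonds that change. Two bonds form, C3-N1 and O8-C9. They close a ring of five atoms: C3, N5, O8, C9 and N1. In that ring C3-N5 is drawn as a double bond and N1-C9 as a single bond, and the formal charges on N5 and O8 are gone. The vinyl group stays on C3, the methyl group on C9 and the aromatic ring on N1. What the drawing leaves open is how the path runs between these two ends.

Unless something else is named, an energy here is an electronic energy at B3LYP-D3(BJ)/def2-SVP in the gas phase, and a barrier is counted from the complex of the two partners. By bond order is meant the Wiberg bond order in the IAO basis, by charge the IAO charge.

On the path, the atoms to look at are C3 and N1 in one new bond, O8 and C9 in the other. At 24% of the stretch of the path in which the bonds change the electronic energy at B3LYP-D3(BJ)/def2-SVP in the gas phase is 14.9 kcal/mol above the complex of the two partners, with C3-N1 at 2.06 Å (bond order 0.29), O8-C9 at 2.43 Å (0.15).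

Where does the transition state lie? The transition state lies at 27% of the stretch of the path in which the bonds change.

How far have the bond changes come there? Judged by how far the bond changes have come at the transition state, 26% on average (under 40% early, over 60% late), the transition state is early; the per cent of the stretch says where it lies on the way, which is another measure.

How high is the barrier? The calculation finds a barrier in electronic energy above the complex of the two partners at B3LYP-D3(BJ)/def2-SVP in the gas phase that comes to 15.1 kcal/mol. Beside it stands a barrier in electronic energy above the complex of the two partners at ωB97M-V/def2-TZVP//B3LYP-D3(BJ)/def2-SVP in the gas phase that comes to 16.7 kcal/mol.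

Do C3-N1 and O8-C9 change together or one after the other? Along the path C3-N1 changes before O8-C9. C3-N1 reaches half of its change at 36% of the stretch of the path in which the bonds change, and O8-C9 reaches half of its change at 65% of that stretch. The path has a single stage.

The atoms to read once more are C3, N1, O8 and C9. At 75% of the stretch of the path in which the bonds change the electronic energy at B3LYP-D3(BJ)/def2-SVP in the gas phase is 8.4 kcal/mol below the complex of the two partners, with C3-N1 at 1.47 Å (bond order 0.94), O8-C9 at 1.88 Å (0.59). At 75% of that stretch the path is not yet at its end: the energy there lies 19.2 kcal/mol above the minimum at the product end of the path. The calculation gives the step a reaction energy of -27.6 kcal/mol in electronic energy between the minima at the two ends of the path at B3LYP-D3(BJ)/def2-SVP in the gas phase.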